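Which bonds have to be made and broken to turn the left side of `O=[S@@:7](c1ccccn1)[O:1][CH2:5][CH:2]=[CH2:6]>>O=[S@:7](c1ccccn1)([CH2:6][CH:2]=[CH2:5])=[O:1]` into its right side, and what sits at the reacting atoms? C6-S7 has to form and C5-O1 has to break. As drawn, from left to right, this step is a [2,3] rearrangement of an allyl sulfinate to an allyl sulfone. On the left stands the sulfinate: S7 carries an unlabelled oxygen drawn double, a pyridine ring joined through the ring carbon next to its nitrogen, and O1 by a single bond. O1 in turn carries the allyl chain, with C5 as the methylene on oxygen, C2 as the central carbon bearing one hydrogen, and C6 as the terminal methylene of the double bond between C2 and C6. S7, O1, C5, C2 and C6 make a chain of five atoms, with S7 and C6 at its ends. S7 is drawn as a stereocentre in the sulfinate, with three different groups on it. On the right stands the sulfone: S7 has four neighbours, namely two oxygens drawn double, the pyridine ring and C6. The allyl chain is attached through its other end, with C6 as the methylene on sulfur and C5 as the terminal methylene. O1-S7 rises to a double bond. C6-C2 drops to a single bond, and C2-C5 rises to a double bond. Both levels are run on one set of geometries, from B3LYP-D3(BJ)/def2-SVP; each reaction energy is taken between the reactant and the product, each at its lowest located minimum; all energies are electronic energies in the gas phase. This step's reaction energy reads 1.0 kcal/mol at B3LYP-D3(BJ)/def2-SVP and -12.8 kcal/mol at ωB97M-V/def2-TZVP; that is a shift of -13.8 kcal/mol; the two levels give the reaction energy opposite signs. Over 97 counted steps of this class, the same change of level shifts the reaction energy by -14.6 kcal/mol in the median, by -15.5 kcal/mol to -13.5 kcal/mol in eight of ten; this step is among those counted and lies inside that span. For a further step in this class, take 14.6 kcal/mol off the value at B3LYP-D3(BJ)/def2-SVP, and the result estimates that step's reaction energy at ωB97M-V/def2-TZVP, usually to within 1.1 kcal/mol, that span's farthest reach from its median; the margin is on the shift between the two levels alone, not on how accurate either level is. This step by the rule: 1.0 kcal/mol less 14.6 kcal/mol comes to -13.6 kcal/mol, where ωB97M-V/def2-TZVP gives -12.8 kcal/mol, 0.8 kcal/mol away, inside the margin.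

How often such an estimate holds was counted on some computed cases of the class; for further cases it may hold less often.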